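Bonds to make in `C[C:1](=[CH2:3])[C:2](C)=[CH2:4].CC[C:9](C)=[S:7]>>CC[C@:9]1(C)[CH2:3][C:1](C)=[C:2](C)[CH2:4][S:7]1`: C3-C9 and C4-S7, two new ones. As drawn, no bond breaks outright. C3-C1, C2-C4 and C9-S7 drop to a single bond. C1-C2 rises to a double bond. The step drawn here, read from left to right, is a hetero-Diels-Alder reaction of a diene with a thiocarbonyl compound. At the saddle point the reacting atoms form a ring of six atoms, and its shape is endo.

The saddle point and the minima on both sides were optimised at B3LYP-D3(BJ)/def2-SVP; every other level here is a single point on those geometries. How high is the barrier at that level? How far does each other level shift it, and which way? What becomes of the reaction energy? What follows is electronic energy at B3LYP-D3(BJ)/def2-SVP in the gas phase, with each barrier counted from the separated molecules, wherever nothing else is named.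

Shifts come ahead of any barrier. Start with the basis set alone: going from B3LYP-D3(BJ)/def2-SVP to B3LYP-D3(BJ)/6-31G(d)//B3LYP-D3(BJ)/def2-SVP, in electronic energy in the gas phase, moves the barrier, counted from the separated molecules, by 0.3 kcal/mol: the two values count as about the same. Next, a different functional on the original basis set: going from B3LYP-D3(BJ)/def2-SVP to ωB97X-D/def2-SVP//B3LYP-D3(BJ)/def2-SVP, in electronic energy in the gas phase, raises the barrier, counted from the separated molecules, by 5.2 kcal/mol. That same functional on another basis set: going from B3LYP-D3(BJ)/def2-SVP to ωB97X-D/6-311+G(d,p)//B3LYP-D3(BJ)/def2-SVP, in electronic energy in the gas phase, raises the barrier, counted from the separated molecules, by 7.2 kcal/mol. On a third basis set: going from B3LYP-D3(BJ)/def2-SVP to ωB97X-D/def2-TZVP//B3LYP-D3(BJ)/def2-SVP, in electronic energy in the gas phase, raises the barrier, counted from the separated molecules, by 8.7 kcal/mol. Last comes a third functional: going from B3LYP-D3(BJ)/def2-SVP to M06-2X/6-311+G(d,p)//B3LYP-D3(BJ)/def2-SVP, in electronic energy in the gas phase, raises the barrier, counted from the separated molecules, by 4.9 kcal/mol.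

Now the barriers themselves, in the same order of levels. The geometry's own level gives a 6.4 kcal/mol barrier in electronic energy above the separated molecules at B3LYP-D3(BJ)/def2-SVP in the gas phase. Swapping the basis set brings a 6.7 kcal/mol barrier in electronic energy above the separated molecules at B3LYP-D3(BJ)/6-31G(d)//B3LYP-D3(BJ)/def2-SVP in the gas phase. The different functional on the original basis set comes out with an 11.6 kcal/mol barrier in electronic energy above the separated molecules at ωB97X-D/def2-SVP//B3LYP-D3(BJ)/def2-SVP in the gas phase. On another basis set it has a 13.6 kcal/mol barrier in electronic energy above the separated molecules at ωB97X-D/6-311+G(d,p)//B3LYP-D3(BJ)/def2-SVP in the gas phase. Its third basis set yields a 15.1 kcal/mol barrier in electronic energy above the separated molecules at ωB97X-D/def2-TZVP//B3LYP-D3(BJ)/def2-SVP in the gas phase. The third functional stands at an 11.3 kcal/mol barrier in electronic energy above the separated molecules at M06-2X/6-311+G(d,p)//B3LYP-D3(BJ)/def2-SVP in the gas phase.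

Now the reaction energies, again in that order. The geometry's own level has a -36.5 kcal/mol reaction energy in electronic energy between the separate, relaxed molecules of the two sides at B3LYP-D3(BJ)/def2-SVP in the gas phase, and the basis-set swap has a -35.1 kcal/mol reaction energy in electronic energy between the separate, relaxed molecules of the two sides at B3LYP-D3(BJ)/6-31G(d)//B3LYP-D3(BJ)/def2-SVP in the gas phase. The different functional on its first two basis sets comes out with a -41.7 kcal/mol reaction energy in electronic energy between the separate, relaxed molecules of the two sides at ωB97X-D/def2-SVP//B3LYP-D3(BJ)/def2-SVP in the gas phase and a -37.0 kcal/mol reaction energy in electronic energy between the separate, relaxed molecules of the two sides at ωB97X-D/6-311+G(d,p)//B3LYP-D3(BJ)/def2-SVP in the gas phase. Its third basis set yields a -35.9 kcal/mol reaction energy in electronic energy between the separate, relaxed molecules of the two sides at ωB97X-D/def2-TZVP//B3LYP-D3(BJ)/def2-SVP in the gas phase, and the third functional has a -36.7 kcal/mol reaction energy in electronic energy between the separate, relaxed molecules of the two sides at M06-2X/6-311+G(d,p)//B3LYP-D3(BJ)/def2-SVP in the gas phase.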